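A: Read the reactant `[H]/N=[C:4](\O[C:7](C)=[CH2:2])[NH2:3]` as drawn. C4 carries three heteroatoms: the imine nitrogen, the amino nitrogen N3 and the ether oxygen. That oxygen is bonded to C7, which bears a methyl group and is doubly bonded to the methylene carbon C2.

B: And the product?

A: `[H]/N=[C:4]1\O[C@@:7]1(C)[CH2:2][NH2:3]`. C4, C7 and the oxygen make a three-membered ring. The imine stays on C4, outside the ring. C7 keeps its methyl group and now holds an aminomethyl arm.

B: Then the list of changes is short. C4-C7 forms, N3-C2 forms, C4-N3 breaks. C7-C2 drops to a single bond. The four reacting atoms make a ring of four at the saddle point.

A: A forecaster who saw only the structures reasoned that N3 is conjugated with the imine. It reasoned that this should make C4-N3 a strong bond and its cleavage costly. The forecaster argued that the nitrogen would have to detach from C4 before C2 could capture it, so it expected C4-N3 to be substantially stretched at the saddle point.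

B: And the ring closure?

A: The forecaster thought that the small ring would close only as the vinyl double bond is used up, so it expected C4-C7 to be still long. In bond-order progress it expected the cleavage of C4-N3 to be further along than the closure of C4-C7. With a small ring to build and a poorly aligned departure of the nitrogen, it expected a very high barrier.

B: How long are the three bonds at the saddle point, then?

A: The calculation gives 1.74 Å for C4-C7 and 1.81 Å for N3-C2 and 1.52 Å for C4-N3 at the transition state.

B: Against the two guessed lengths?

A: For the ring bond, the forecast of 2.00 Å for C4-C7 came out 0.26 Å too long. For the bond to nitrogen, the forecast of 2.05 Å for C4-N3 came out 0.53 Å too long.

B: Lengths of different bond types are hard to set side by side. What do the bond orders say?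

A: A word on definitions: charges are IAO charges and bond orders are Wiberg bond orders in the IAO basis, at B3LYP-D3(BJ)/def2-SVP on the data set's geometries. The nitrogen at the saddle point shows a C4-N3 bond order of 0.85 at the transition state and an N3-C2 bond order of 0.61. Measured as shares, C4-N3 stands at 28% of its change in bond order, and N3-C2 stands at 58% of its change in bond order.

B: That covers the two bonds to nitrogen.

A: For that pair, at the transition state, C4-N3 is less advanced than N3-C2.

B: And the ring bond against the cleavage, which the forecaster committed to?

A: For the closure, C4-C7 stands at 46% of its change in bond order at the transition state. On the comparison itself: the blind forecast that C4-N3 would be further along than C4-C7 at the transition state has the numbers leaning against it: they put C4-C7 ahead, though not by enough on every measure for a firm call.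

B: Where does the saddle point stand between the two sides?

A: Over the whole set, the three forming and breaking bonds have made 44% of their change in bond order on average at the transition state, and the transition state is central.

B: Is there charge build-up on the migrating nitrogen?

A: The calculation gives a charge of -0.35 e on N3 at the transition state and a charge of 0.41 e on C4.

B: Now the energies. Under which convention?

A: For what comes next, the level is B3LYP-D3/TZVP in the gas phase and the energies are given in electronic energy, unless something else is named; a barrier is counted from the reactant as the data set optimised it on its own. The energies are the RGD1 data set's own, at B3LYP-D3/TZVP; the set assigned the saddle point to this reaction with a trained classifier and reports no path followed from it at a DFT level; bond orders and charges are ours, at B3LYP-D3(BJ)/def2-SVP on the data set's geometries.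

B: How high is the climb?

A: The calculation gives a barrier of 84.0 kcal/mol in electronic energy at B3LYP-D3/TZVP in the gas phase (above the reactant as the data set optimised it on its own).

B: And the guess?

A: On the height, the blind forecast of 62.0 kcal/mol for the barrier in electronic energy at B3LYP-D3/TZVP in the gas phase (above the reactant as the data set optimised it on its own) came out 22.0 kcal/mol too low.

B: How do the two sides compare?

A: The calculation gives a reaction energy of 24.1 kcal/mol in electronic energy at B3LYP-D3/TZVP in the gas phase (between the molecules of the two sides, each as the data set optimised it on its own).

B: What does the way back cost?

A: For the back reaction the calculation gives a reverse barrier of 59.9 kcal/mol in electronic energy at B3LYP-D3/TZVP in the gas phase (above the product as the data set optimised it on its own).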